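Which number do I quote as "the barrier" of this step?

Start with the bonds. Two bonds have to be made in `CC(C)(C)/[CH:2]=[N+:1](/C)[O-:6].C[CH:4]=[CH2:3]>>CC(C)(C)[C@@H:2]1[N:1](C)[O:6][C@@H:4](C)[CH2:3]1`: C2-C3 and O6-C4. None breaks outright. C2-N1 drops to a single bond, and C3-C4 drops to a single bond. On the left, N1 bears a formal positive charge and O6 a formal negative one, and in the product both atoms are neutral. The product ring holds five atoms: N1, C2, C3, C4 and O6. The tert-butyl group stands on C2, and a methyl group stands on C4.

As drawn, from left to right, this step is a 1,3-dipolar cycloaddition of a nitrone to an alkene.

The saddle point here is the endo one. So what are the open questions? How high does it stand? Does that height stay one number from one kind of energy to the next? And from where is it counted?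

Let us fix the ground: here the level is ωB97M-V/def2-TZVP//B3LYP-D3(BJ)/def2-SVP in the gas phase, energies are told in electronic energy and a barrier is measured from the separated molecules, save where something else is named. On that footing, the step has a 17.3 kcal/mol barrier at ωB97M-V/def2-TZVP//B3LYP-D3(BJ)/def2-SVP in the gas phase, in electronic energy, above the separated molecules.

Now go through the kinds of energy. Zero-point energy is the next term, and with it the step shows a 19.0 kcal/mol barrier at ωB97M-V/def2-TZVP//B3LYP-D3(BJ)/def2-SVP in the gas phase, in electronic energy with zero-point energy, above the separated molecules. Enthalpy comes next, with an 18.1 kcal/mol barrier at ωB97M-V/def2-TZVP//B3LYP-D3(BJ)/def2-SVP in the gas phase, in enthalpy, above the separated molecules. For free energy, the calculation arrives at a 31.9 kcal/mol barrier at ωB97M-V/def2-TZVP//B3LYP-D3(BJ)/def2-SVP in the gas phase, in free energy (harmonic, 1 atm), above the separated molecules. The treatment of low modes gives a 32.2 kcal/mol barrier at ωB97M-V/def2-TZVP//B3LYP-D3(BJ)/def2-SVP in the gas phase, in free energy (low modes after Grimme, 1 atm), above the separated molecules.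

The standard state remains. The standard state of a free energy is the fixed pressure or concentration assigned to each species, and for dissolved molecules it is a concentration. On the concentration scale the step has a 30.0 kcal/mol barrier at ωB97M-V/def2-TZVP//B3LYP-D3(BJ)/def2-SVP in the gas phase, in free energy (harmonic, 1 M), above the separated molecules. With the low modes treated as before, it shows a 30.3 kcal/mol barrier at ωB97M-V/def2-TZVP//B3LYP-D3(BJ)/def2-SVP in the gas phase, in free energy (low modes after Grimme, 1 M), above the separated molecules.

Now the starting point of the count. The two partners also form a complex, and that minimum is a second zero, with a 22.1 kcal/mol barrier at ωB97M-V/def2-TZVP//B3LYP-D3(BJ)/def2-SVP in the gas phase, in electronic energy, above the complex of the two partners. Its free-energy counterpart is a 26.8 kcal/mol barrier at ωB97M-V/def2-TZVP//B3LYP-D3(BJ)/def2-SVP in the gas phase, in free energy (harmonic, 1 atm), above the complex of the two partners.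

How far apart do the two zeros lie? Counted from the complex of the two partners the barrier in electronic energy at B3LYP-D3(BJ)/def2-SVP in the gas phase is 6.4 kcal/mol higher than counted from the separated molecules. One caution: in a basis of this size each partner borrows the other's basis functions once the two are close, which lowers the complex and the transition state by a few kcal/mol against the separated molecules (basis-set superposition).

What remains is where the step leads. The step has a reaction energy of -28.7 kcal/mol at ωB97M-V/def2-TZVP//B3LYP-D3(BJ)/def2-SVP in the gas phase, in electronic energy, between the minima at the two ends of the path. The calculation also gives a reaction energy of -23.5 kcal/mol at B3LYP-D3(BJ)/def2-SVP in the gas phase, in electronic energy, between the minima at the two ends of the path.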